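Which bonds have to be made and which broken in `CC(C)(C)[C@@:5]1(C)[C:4](C)=[CH:2][C:6]1=O>>CC(C)(C)/[C:5](C)=[C:4](/C)[CH:2]=[C:6]=O`? One connection has to go: C6-C5, the ring bond between the carbonyl carbon and the quaternary carbon. No pair of separate atoms becomes bonded.

The step drawn here, read from left to right, is an electrocyclic ring opening of a cyclobutenone to a vinylketene.

What are the two molecules? The reactant `C[C:4]1=[CH:2][C:6](=O)[C@@:5]1(C)C(C)(C)C` is a four-membered ring of C5, C4, C2 and C6, with a double bond between C4 and C2 and a carbonyl group at C6. The product `C/[C:4]([CH:2]=[C:6]=O)=[C:5](\C)C(C)(C)C` is an open chain that runs from C5 through C4 and C2 to C6 and ends in the oxygen on C6.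

How do the remaining ring bonds differ between the two sides? C2-C4 drops to a single bond. C4-C5 rises to a double bond. C6-C2 rises to a double bond, and C6 then carries two double bonds, one to C2 and one to oxygen.

What sits at the reacting atoms? C5 bears a tert-butyl group and a methyl group, C4 a methyl group, and C2 a hydrogen. C5 is a stereocentre with a defined configuration in the drawn reactant and an alkene carbon in the drawn product. Across the new C4-C5 double bond, the tert-butyl group on C5 is drawn trans to the methyl group on C4.

Both reaction energies are differences between the reactant and the product, each at its lowest located minimum, product side less reactant side; a single level serves throughout, B3LYP-D3(BJ)/def2-SVP in the gas phase, for geometries and harmonic frequencies too; the class is one in which one molecule becomes another; each species counts as an ideal gas at 1 atm, 298.15 K. The correction of this step is -2.9 kcal/mol: its reaction energy is 7.8 kcal/mol in electronic energy and 4.9 kcal/mol in free energy. The correction splits into -0.1 kcal/mol from zero-point energy and thermal enthalpy and -2.8 kcal/mol from the entropy term. Class aside, over 14,077 computed steps in which one molecule becomes another, none larger than 26 non-hydrogen atoms, the median of the corrections is 0.0 kcal/mol and four in five fall between -1.7 kcal/mol and +2.8 kcal/mol; for any such step of a class not counted here the electronic reaction energy stands as the estimate; margin 2.8 kcal/mol. Counting this class alone, 919 steps give a median correction of -1.8 kcal/mol, four in five between -2.7 kcal/mol and -0.9 kcal/mol; the step told here stands under that range. For a further step of the class: take 1.8 kcal/mol off its electronic reaction energy to obtain the one in free energy; margin 0.9 kcal/mol, as far as that range reaches from the median; what the margin covers is the correction's spread, not the error of a reaction energy. On this step the coarser rule adds nothing: 7.8 kcal/mol against 4.9 kcal/mol computed, 2.9 kcal/mol apart, outside the coarser rule's margin of 2.8 kcal/mol. With the class known, 7.8 kcal/mol less 1.8 kcal/mol comes to 6.0 kcal/mol, which leaves 1.1 kcal/mol to the computed 4.9 kcal/mol, outside the class's margin of 0.9 kcal/mol; of the two the class's rule lands nearer.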